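Which bonds have to be made and broken, between which labelled atoms, in `COC[C:4](/[CH:6]=[N:7]/C)=[CH:2]/[O:9][C:3](C)=O>>COC/[C:4](=[CH:6]/[N:7](C)[C:3](C)=O)[CH:2]=[O:9]`, and what is the molecule on each side of this step?

The step drawn here, read from left to right, is a 1,5-shift of an acyl group from oxygen to nitrogen.

The bond to be made is N7-C3, and the bond to be broken is O9-C3. C3 is the carbonyl carbon of an acetyl group. On the reactant side, this acetyl group is attached through O9, which stands on the alkene carbon C2, and the molecule is an enol acetate. The second alkene carbon, C4, bears the imine carbon C6, and C6 is double-bonded to N7. The atoms O9, C2, C4, C6 and N7 make up an open chain of five atoms, with C3 bonded to the oxygen end in the reactant and to the nitrogen end in the product. In the product, N7 is the nitrogen of a tertiary amide whose carbonyl carbon is C3. C4-C2 drops to a single bond, and C2-O9 rises to a double bond. C2 is an aldehyde carbon on the product side. N7-C6 drops to a single bond, and C6-C4 rises to a double bond. The product is an enamide with a formyl group on C4. Beyond the acyl group, N7 carries a methyl group and C4 a methoxymethyl group.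

Throughout this class one molecule becomes another; both reaction energies are differences between the reactant and the product, each at its lowest located minimum, product side less reactant side; a single level serves throughout, B3LYP-D3(BJ)/def2-SVP in the gas phase, for geometries and harmonic frequencies too. The electronic reaction energy of this step, -9.2 kcal/mol, becomes -8.1 kcal/mol with zero-point energy: the correction amounts to +1.1 kcal/mol. Zero-point energy is what vibrations hold even at absolute zero; no molecule is gained or lost here, so the correction reflects stiffer or softer vibrations, not more or fewer of them. Class aside, over 14,077 computed steps in which one molecule becomes another, none larger than 26 non-hydrogen atoms, 0.0 kcal/mol is the median correction, and from -0.9 kcal/mol to +1.8 kcal/mol lie four in five; where no class is known, nothing is added to the electronic reaction energy; keep a margin of 1.8 kcal/mol. Among 156 counted steps of this class the median correction is +0.8 kcal/mol; +0.3 kcal/mol to +1.3 kcal/mol holds four in five; this step lies inside that range. The reaction energy with zero-point energy of a further step of this class is estimated by its electronic reaction energy plus 0.8 kcal/mol, the margin being 0.5 kcal/mol, that range's farthest reach from its median; a margin here is on the correction alone, not on the reaction energy's own accuracy. On this step the coarser rule adds nothing: -9.2 kcal/mol against -8.1 kcal/mol computed, 1.1 kcal/mol apart, inside the coarser rule's margin of 1.8 kcal/mol. By the class's median, -9.2 kcal/mol plus 0.8 kcal/mol, the estimate for this step is -8.4 kcal/mol: a gap of 0.3 kcal/mol to the computed -8.1 kcal/mol, inside the class's margin of 0.5 kcal/mol; of the two the class's rule lands nearer.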